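How far along its path does the saddle point of this step lie, and where does that place the step among others of its class?

At the reactant end of the path, before any bond has started to change, two separate molecules stand as drawn: `CC(=O)[N-:5][N+:4](C)=[CH2:6].CNC(=O)[CH:9]=[CH2:1]>>CNC(=O)[C@@H:9]1[CH2:6][N:4](C)[N:5](C(C)=O)[CH2:1]1`. As drawn, from left to right, this step is a 1,3-dipolar cycloaddition of an azomethine imine to an alkene.

The first molecule, `CC(=O)[N-:5][N+:4](C)=[CH2:6]`, is the azomethine imine. Its reacting atoms form a chain of three: C6, N4 and N5. C6 is a methylene carbon with two hydrogens, joined to N4 by a double bond. N4 carries the formal positive charge and a methyl group, and it is singly bonded to N5. N5 carries the formal negative charge and an acetyl group, whose carbonyl carbon is bonded directly to this nitrogen.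

The second molecule, `CNC(=O)[CH:9]=[CH2:1]`, is the alkene. Its double bond joins C9 to C1. C1 is a methylene end with two hydrogens and no other group. C9 has one hydrogen and bears the amide group: the carbonyl carbon is bonded directly to C9, and the amide nitrogen carries one hydrogen and one methyl group.

Reading the labels across the arrow gives the changes. C6-C9 forms, joining the methylene carbon of the first molecule to the substituted alkene carbon. N5-C1 forms, joining the acetyl-bearing nitrogen to the methylene end of the alkene. C6-N4 drops to a single bond, and C9-C1 drops to a single bond. Two bonds form, and none is marked as breaking outright.

The product, `CNC(=O)[C@@H:9]1[CH2:6][N:4](C)[N:5](C(C)=O)[CH2:1]1`, is a neutral five-membered ring with two adjacent nitrogens. Going round it from C9, the atoms run C6, N4, N5, C1 and back to C9. N4 keeps its methyl group and N5 its acetyl group, and both formal charges are gone. C9 keeps the amide group and its one hydrogen, and it is a stereocentre as drawn. The transition state on this path has the shape endo, with the carbonyl of the amide group on C9 s-cis to the C9-C1 double bond.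

How far a bond has come means the share that it has made of its change in Wiberg bond order between the path's two ends; energies are electronic, at B3LYP-D3(BJ)/def2-SVP, in the gas phase, counted from the complex of the two partners. The step has a barrier of 4.5 kcal/mol and a reaction energy of -37.4 kcal/mol. At the saddle point C6-C9 measures 2.38 Å (bond order 0.26) and N5-C1 measures 2.11 Å (bond order 0.37). There the two forming bonds have come 30% of their way on the mean; in its class, 120 steps computed alike, the median is 31% and eight of ten lie between 27% and 34%: this step lies inside that span. Of these steps the half with a reaction energy of -37.5 kcal/mol or under has its saddle points at a median of 31%, the other half at 32%: within a point of each other: in this class the two halves do not part; this step is of the less downhill half. Its class beside two others computed alike, in the order of their median reaction energies; each gives that median and the median of how far the bonds have come at the saddle points: this step's own class, 120 steps: -37.5 kcal/mol, 31%; 299 steps of the kind a 1,3-dipolar cycloaddition of a sulfine (a thiocarbonyl oxide) to an alkene: -30.6 kcal/mol, 37%; 73 steps of the kind a 1,5-shift of an acyl group between the two oxygens of an enol ester of a 1,3-dicarbonyl compound: +0.3 kcal/mol, 50%. Eight of ten or more of the steps of this step's class keep within 4 points of its median; allow for as much on a next step of the class. At the more reliable ωB97M-V/def2-TZVP the median reaction energy for the 1,3-dipolar cycloaddition of a sulfine to an alkene would be about -27 kcal/mol in place of -30.6 kcal/mol.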